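A: In `COC(=O)[C:9]([C:2](C1OCCO1)=[CH2:5])=[N+:8]=[N-:1]>>COC(=O)[C:9]1=[C:2](C2OCCO2)[CH2:5][N:1]=[N:8]1`, C9 carries the ester group and the two diazo nitrogens, N8 and then the terminal N1. Its neighbour C2 carries the dioxolane ring and is double-bonded to the methylene end C5.

B: And on the right-hand side?

A: The product is a five-membered ring. Its ring atoms are C9, C2, C5, N1 and N8, with the ester group still on C9 and the dioxolane ring still on C2. C5-N1 is the new bond. C2-C9 rises to a double bond, and C5-C2 and C9-N8 drop to single bonds. As drawn, from left to right, this step is a 1,5-electrocyclisation of a vinyldiazo compound to a 3H-pyrazole.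

B: Where was the geometry found? How high is the barrier, and what does a change of level do to it?

A: The saddle point and the minima on both sides were optimised at B3LYP-D3(BJ)/def2-SVP, and every other level is a single point on those structures. The level is B3LYP-D3(BJ)/def2-SVP in the gas phase and the energies are given in electronic energy, unless something else is named; a barrier is counted from the reactant at its lowest located minimum.

B: Take the shifts, then. What does a new basis set alone do?

A: Set against B3LYP-D3(BJ)/def2-SVP, B3LYP-D3(BJ)/6-31G(d)//B3LYP-D3(BJ)/def2-SVP lowers the barrier, counted from the reactant at its lowest located minimum, by 2.1 kcal/mol, both in electronic energy in the gas phase.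

B: And a different functional with a new basis set as well?

A: Set against B3LYP-D3(BJ)/def2-SVP, M06-2X/def2-TZVP//B3LYP-D3(BJ)/def2-SVP raises the barrier, counted from the reactant at its lowest located minimum, by 4.2 kcal/mol, both in electronic energy in the gas phase.

B: What about a third functional on the basis set of the geometry?

A: Set against B3LYP-D3(BJ)/def2-SVP, ωB97X-D/def2-SVP//B3LYP-D3(BJ)/def2-SVP raises the barrier, counted from the reactant at its lowest located minimum, by 1.3 kcal/mol, both in electronic energy in the gas phase.

B: And that third functional on the other basis set?

A: Set against B3LYP-D3(BJ)/def2-SVP, ωB97X-D/def2-TZVP//B3LYP-D3(BJ)/def2-SVP raises the barrier, counted from the reactant at its lowest located minimum, by 1.1 kcal/mol, both in electronic energy in the gas phase.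

B: What are the barriers themselves, level by level?

A: Keeping the structures of the saddle point and of the minima on both sides as B3LYP-D3(BJ)/def2-SVP gave them, the barrier in electronic energy above the reactant at its lowest located minimum in the gas phase is 31.7 kcal/mol at B3LYP-D3(BJ)/def2-SVP, 29.6 kcal/mol at B3LYP-D3(BJ)/6-31G(d), 35.9 kcal/mol at M06-2X/def2-TZVP, 33.1 kcal/mol at ωB97X-D/def2-SVP and 32.9 kcal/mol at ωB97X-D/def2-TZVP.

B: Now the reaction energies, starting from the geometry's own level.

A: The calculation has a reaction energy in electronic energy between the separate, relaxed molecules of the two sides at B3LYP-D3(BJ)/def2-SVP in the gas phase that comes to 0.4 kcal/mol.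

B: And with the new basis set alone?

A: There we have a reaction energy in electronic energy between the separate, relaxed molecules of the two sides at B3LYP-D3(BJ)/6-31G(d)//B3LYP-D3(BJ)/def2-SVP in the gas phase that comes to -3.1 kcal/mol.

B: The other two functionals, in the same sequence?

A: Next comes a reaction energy in electronic energy between the separate, relaxed molecules of the two sides at M06-2X/def2-TZVP//B3LYP-D3(BJ)/def2-SVP in the gas phase that comes to -2.2 kcal/mol. Then come a reaction energy in electronic energy between the separate, relaxed molecules of the two sides at ωB97X-D/def2-SVP//B3LYP-D3(BJ)/def2-SVP in the gas phase that comes to -5.7 kcal/mol and a reaction energy in electronic energy between the separate, relaxed molecules of the two sides at ωB97X-D/def2-TZVP//B3LYP-D3(BJ)/def2-SVP in the gas phase that comes to -6.0 kcal/mol.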